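`C[N:2]1[C:5](=O)[CH2:6][C@H:1]1C1CCC1`

A methyl group sits on N2 and a cyclobutyl group on C1 in the reaction as drawn, `C[N:2]1[C:5](=O)[CH2:6][C@H:1]1C1CCC1>>C[N:2]=[C:5]=O.C1CC([CH:1]=[CH2:6])C1`. The step drawn here, read from left to right, is a [2+2] cycloreversion of a beta-lactam to an alkene and an isocyanate. The reactant, `C[N:2]1[C:5](=O)[CH2:6][C@H:1]1C1CCC1`, is a single molecule with two rings, each of them four-membered: the lactam ring and the cyclobutane ring attached to it as a substituent. Within the lactam ring, N2 is the amide nitrogen and C5 the carbonyl carbon of the amide. C5 is bonded to N2 and to the methylene carbon C6, and C6 is bonded to C1, which closes the ring through its bond to N2. C1 carries one hydrogen and is drawn as a stereocentre. The product side holds two molecules. One is the isocyanate, `C[N:2]=[C:5]=O`, in which C5 stands between N2 and the oxygen, with a double bond to each. The other is the alkene, `C1CC([CH:1]=[CH2:6])C1`, in which C6 is a methylene end and C1 bears the cyclobutyl group. Two bonds of the lactam ring break, C6-C5 and C1-N2, and these share no atom. Each bond that is new on the product side lies between atoms already joined in the reactant: C6-C1 rises to a double bond, and N2-C5 rises to a double bond. C1, a stereocentre in the reactant, is a doubly bonded carbon in the alkene. Geometries, harmonic frequencies and energies are all computed at B3LYP-D3(BJ)/def2-SVP in the gas phase; in this class one molecule becomes two; each reaction energy is the difference between the separate, relaxed molecules of the two sides: what the product side has, less what the reactant side has; free energies are for ideal gases at 298.15 K, each species at 1 atm. For this step the calculation gives a reaction energy of 20.2 kcal/mol in electronic energy and of 2.9 kcal/mol in free energy: its correction is -17.3 kcal/mol. The entropy term alone comes to -14.6 kcal/mol: two molecules move and turn freely where one did, and what was vibration is now free motion; zero-point energy and thermal enthalpy make up the other -2.7 kcal/mol of the correction. Over 8,144 computed steps of every class in which one molecule becomes two (up to 24 non-hydrogen atoms), the corrections centre on a median of -15.1 kcal/mol, with four in five between -17.1 kcal/mol and -13.3 kcal/mol; for a similar step of a class not counted here: take 15.1 kcal/mol off its electronic reaction energy; margin 2.0 kcal/mol. The margin is too narrow for some kinds of splitting, though, which take off about 18 kcal/mol. Among 46 counted steps of this class the median correction is -16.8 kcal/mol; -17.9 kcal/mol to -16.2 kcal/mol holds four in five; this step lies inside that range. The finer rule puts the reaction energy in free energy of a further step of the class at its electronic reaction energy less 16.8 kcal/mol, margin 1.1 kcal/mol, that range's farthest reach from its median; it is the correction's spread that the margin measures: how accurate the reaction energy is at this level is another matter. This step by the coarser rule: 5.1 kcal/mol, against 2.9 kcal/mol from the calculation, a gap of 2.2 kcal/mol, outside that rule's margin of 2.0 kcal/mol. The class's rule, worked likewise: 20.2 kcal/mol less 16.8 kcal/mol gives 3.4 kcal/mol, 0.5 kcal/mol from the computed 2.9 kcal/mol, inside the class's margin of 1.1 kcal/mol; on this step the class's rule is the closer of the two.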